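`Clc1ccc([C:7]#[N+:6][S-:8])cc1.c1coc([C:5]#[CH:4])c1>>Clc1ccc(-[c:7]2[n:6][s:8][cH:4][c:5]2-c2ccco2)cc1`

`Clc1ccc([C:7]#[N+:6][S-:8])cc1.C[C:5]#[CH:4]>>C[c:5]1[c:7](-c2ccc(Cl)cc2)[n:6][s:8][cH:4]1`

Each of the two reactions drawn here, read from left to right, is a 1,3-dipolar cycloaddition of a nitrile sulfide to an alkyne.

The single change between the two structures is one group on the alkyne: a 2-furyl ring in the 2-furyl member, a methyl group in the methyl member. The other reactant is the same nitrile sulfide in both. Its chain runs C7, N6, S8: C7 carries a phenyl ring with a chlorine atom para to it and is triply bonded to N6, which bears the formal positive charge, and S8, bonded to N6, bears the formal negative charge. The alkyne is terminal, with a hydrogen on C4 and a triple bond from C4 to C5. In the 2-furyl member the group is a five-membered ring of four carbons and one oxygen, attached to C5 through the ring carbon next to that oxygen. In both members two bonds form, C7-C5 and S8-C4, and no bond breaks as drawn; the triple bonds C7-N6 and C5-C4 become bonds of the new ring. The varied group stands on C5, an atom that gains a bond, and keeps its own bond to that atom. The products are isothiazoles, five-membered rings in the order S8, N6, C7, C5, C4. Each has the chlorophenyl ring on C7, a hydrogen on C4 and, on C5, the 2-furyl ring in the 2-furyl member or the methyl group in the methyl member.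

The geometries come from the gas phase for both media; a gap is called only where it is larger than 1.0 kcal/mol; the numbers compared are electronic energies at B3LYP-D3(BJ)/def2-SVP; a barrier means, for both members, the height above the separated molecules. The 2-furyl member comes to a barrier of 5.7 kcal/mol in the gas phase, the methyl member to one of 9.9 kcal/mol; the 2-furyl member's is the lower by 4.2 kcal/mol. In a conductor-like polarizable continuum model of toluene one finds a barrier of 7.3 kcal/mol for the 2-furyl member and of 11.2 kcal/mol for the methyl member; the 2-furyl member's is the lower by 3.9 kcal/mol. Going from the gas phase to the conductor-like model of toluene, the barrier of the 2-furyl member moves by +1.6 kcal/mol, that of the methyl member by +1.3 kcal/mol; the methyl member's barrier less the 2-furyl member's makes a gap of +4.2 kcal/mol before the change and of +3.9 kcal/mol after, a move of 0.3 kcal/mol. Among 312 counted pairs that 247 reactions of the class form, 1.2 kcal/mol is the median size of a barrier's move and 0.1 kcal/mol that of a gap's; eight of ten gaps move by 0.3 kcal/mol or less; 99 of the pairs have a gap that is called in the gas phase: in the conductor-like model of toluene the order is kept in 91 of these, turned round in none and too close to call in 8; this pair is one of those counted. For a further pair of this class, carry the gap over from the gas phase to the conductor-like model of toluene unchanged and allow 0.3 kcal/mol, which covers eight cases of ten; a single barrier is another matter: its median move, 1.2 kcal/mol, is at least twice the gap's, 0.1 kcal/mol; these numbers leave aside how near the continuum model comes to the truth. This pair's own move of the gap, 0.3 kcal/mol, lies within the 0.3 kcal/mol of eight in ten; and the order stands: the lower barrier is the 2-furyl member's in the gas phase and in the conductor-like model of toluene.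

How often such an estimate holds was counted on some computed cases of the class; for further cases it may hold less often.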